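`C[c:1]1[n:3][n:7][n:5](-c2ccc(Cl)cc2)[n:9]1`

The bonds to break here are C1-N3 and N5-N7, labelled in the reaction as drawn: `C[c:1]1[n:3][n:7][n:5](-c2ccc(Cl)cc2)[n:9]1>>C[C:1]#[N+:9][N-:5]c1ccc(Cl)cc1.[N:3]#[N:7]`. As drawn, from left to right, this step is a loss of dinitrogen from a 2,5-disubstituted tetrazole to a nitrile imine. The reactant, `C[c:1]1[n:3][n:7][n:5](-c2ccc(Cl)cc2)[n:9]1`, is a five-membered ring of one carbon and four nitrogens, and going round it the atoms run C1, N3, N7, N5, N9 and back to C1. C1 is the ring carbon and carries a methyl group. N5 carries a para-chlorophenyl group, and N3, N7 and N9 carry no substituent. The drawing puts no formal charge on any atom of the reactant. Two bonds break, C1-N3 and N5-N7. These two cuts open the ring and divide it into a two-atom fragment, N3 and N7, and a three-atom fragment, C1, N9 and N5. Each fragment keeps the links it had in the ring, and no bond joins two atoms that were apart in the reactant. The two-atom fragment is dinitrogen, `[N:3]#[N:7]`, with N7-N3 drawn as a triple bond. The three-atom fragment is the open chain `C[C:1]#[N+:9][N-:5]c1ccc(Cl)cc1`, in which C1 bears the methyl group and a triple bond to N9. N9 bears a formal plus charge and has two neighbours, C1 and N5. N5 bears a formal minus charge and the para-chlorophenyl group. The two formal charges stand on neighbouring atoms and cancel, and the chain is neutral overall. Barriers from the minimum at the reactant end of the path, in electronic energy, in the gas phase, on geometries optimised at B3LYP-D3(BJ)/def2-SVP. Between M06-2X/def2-TZVP and ωB97M-V/def2-TZVP this step's barrier moves by +1.4 kcal/mol: from 44.9 kcal/mol to 46.3 kcal/mol. Among the 55 steps of its class computed alike the median move is +1.3 kcal/mol; between +1.0 kcal/mol and +1.5 kcal/mol lie eight of ten: this step lies inside that span. The barrier at M06-2X/def2-TZVP with the class's median added came within 0.3 kcal/mol of the barrier at ωB97M-V/def2-TZVP in eight of ten or more of these steps: allow for as much on a next step of the class. On this step itself 44.9 kcal/mol with the median added gives 46.2 kcal/mol, 0.1 kcal/mol from the 46.3 kcal/mol at ωB97M-V/def2-TZVP: within that allowance; taken as it is, the barrier at M06-2X/def2-TZVP misses that at ωB97M-V/def2-TZVP by 1.4 kcal/mol; this step is one of the 55 steps counted.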